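Let us put on the board what the forecaster could see, and what it could not. It saw the drawn structures, the list of bonds that change, and what was asked. It saw nothing of the calculation. The reactant is `[H]/N=[C:6](\[O:1]C)[NH:7][C:2](=C)C`, and the products are `C=[C:2](C)[O:1]C` and `N=[C:6]=[NH:7]`. In the reactant O1 bears a methyl group and is bonded to C6. N7 sits between C6 and C2, and C2 carries a methyl group and a terminal methylene. In the products O1 is bonded to C2, and C6 stands between its two nitrogens. Reading the drawings side by side, C2-O1 forms, N7-C2 breaks and C6-O1 breaks. In the drawings N7-C6 rises to a double bond. The reacting atoms O1, C6, N7 and C2 form a ring of four atoms at the transition state.

Now the reasoning from the structures alone. The forecaster reasoned that two sigma bonds are given up against one new sigma bond and one new pi bond. It reasoned that a four-centre arrangement has no helpful orbital assistance, so the barrier should be high. The forecaster argued that substitution at an unsaturated carbon is hard, since C2 would have to take on the oxygen while still holding the nitrogen. The forecaster thought that barriers of four-centre steps fall within a certain window, and it guessed a value inside that window. For the geometry, the forecaster pictured a methoxide-like oxygen handed over to C2 as the cumulene departs. On this picture it expected a rather long C2-O1 contact, and it expected N7-C2 to be stretched beyond its normal length. The forecaster judged the reactant to be stabilised by conjugation and the cumulene product to be costly. It reasoned that this, with well-developed cumulene character, should put the transition state on the late side.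

The RGD1 data set reports no path followed from this saddle point at a DFT level; it assigned the saddle point to this reaction with a trained classifier. The saddle point and the energies are the set's: electronic energies at B3LYP-D3/TZVP in the gas phase, each side as the set optimised it, each molecule on its own. Ours, at B3LYP-D3(BJ)/def2-SVP on the set's geometries, are the bond orders (Wiberg, IAO basis) and the IAO charges.

We begin with geometry, at the bond that forms. The optimised saddle point has C2-O1 at 1.70 Å at the transition state, and the forecast of 1.85 Å for C2-O1 came out 0.15 Å too long, which counts as a hit. Next to it in the ring is the carbon-nitrogen bond that breaks. Here we find N7-C2 at 1.96 Å. The forecast of 1.75 Å for N7-C2 came out 0.21 Å too short. The third changing bond of the ring closes the geometry: the structure shows C6-O1 at 1.55 Å.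

The bond orders let us ask what each contact is worth at that one picture. Our analysis gives C2-O1 with a bond order of 0.57 and N7-C2 with a bond order of 0.42. For the two bonds that break, the bond order of C6-O1 at the transition state, 0.68, is larger than that of N7-C2, 0.42. The bond that gains order appears as N7-C6 with a bond order of 1.43 at the transition state.

How high does all this stand? Let us take the energies in turn, and keep the barrier for the end. Between reactant and products we have a reaction energy that comes to 24.2 kcal/mol. For the way back the data set has a reverse barrier above the separate products that comes to 57.5 kcal/mol. In the forward direction the saddle point gives a barrier of 81.6 kcal/mol above the reactant. On that height, the blind forecast of 78.0 kcal/mol for the barrier came out 3.6 kcal/mol too low.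

What remains is how far each bond has come at the saddle point, as a share of its own change. On the forming bond: C2-O1 has made 54% of its change in bond order at the transition state. For the two breaking bonds, N7-C2 has made 62% of its change in bond order, and C6-O1 has made 33% of its change in bond order. At the transition state, N7-C2 is further along than C6-O1. Over the ring as a whole, the three forming and breaking bonds have made 50% of their change in bond order on average at the transition state, and the analysis adds a synchronicity of 0.84 at the transition state. That brings us to the position of the saddle point between the two sides: the blind forecast that the transition state would be late does not hold: this is a central transition state.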